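Look at the three bonds that change in `Cl[Si:7]Cl.Clc1ccc([SiH3:9])cc1>>Clc1ccc([SiH2:9][SiH:7](Cl)Cl)cc1`: Si7-Si9 forms, Si7-H9 forms, and Si9-H9 breaks. The step drawn here, read from left to right, is an insertion of a silylene into the Si-H bond of a hydrosilane. What do the structures tell you before any energy enters? Si7 starts with two chlorines and nothing else. Si9 starts with a chlorophenyl ring and three hydrogens, and H9 is one of those three. In the product Si7 holds both chlorines, Si9 and the former H9, while Si9 keeps its ring and two hydrogens. So H9 changes its silicon, and the two silicon atoms end up joined.

Two questions stand open. How high is the saddle point above its starting complex? And how far does that number move once you change the kind of energy or the level of theory? The setting, unless another is named: electronic energy, ωB97M-V/def2-TZVP//B3LYP-D3(BJ)/def2-SVP, the gas phase, with a barrier measured from the complex of the two partners. There the calculation finds a barrier of 23.0 kcal/mol at ωB97M-V/def2-TZVP//B3LYP-D3(BJ)/def2-SVP in the gas phase, in electronic energy, above the complex of the two partners.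

Now walk through the kinds of energy, one term at a time. Zero-point energy is the vibrational energy a molecule retains even in its lowest vibrational state. With that term included, the step has a barrier of 22.5 kcal/mol at ωB97M-V/def2-TZVP//B3LYP-D3(BJ)/def2-SVP in the gas phase, in electronic energy with zero-point energy, above the complex of the two partners. Your next stop is enthalpy, and here you meet a barrier of 21.6 kcal/mol at ωB97M-V/def2-TZVP//B3LYP-D3(BJ)/def2-SVP in the gas phase, in enthalpy, above the complex of the two partners. What about free energy, with all modes harmonic? You get a barrier of 23.3 kcal/mol at ωB97M-V/def2-TZVP//B3LYP-D3(BJ)/def2-SVP in the gas phase, in free energy (harmonic, 1 atm), above the complex of the two partners. Give the low modes their own treatment, and the calculation shows a barrier of 23.3 kcal/mol at ωB97M-V/def2-TZVP//B3LYP-D3(BJ)/def2-SVP in the gas phase, in free energy (low modes after Grimme, 1 atm), above the complex of the two partners. Now the standard state. On the harmonic treatment, the change gives a barrier of 23.3 kcal/mol at ωB97M-V/def2-TZVP//B3LYP-D3(BJ)/def2-SVP in the gas phase, in free energy (harmonic, 1 M), above the complex of the two partners. Combined with the low-mode treatment, it gives a barrier of 23.3 kcal/mol at ωB97M-V/def2-TZVP//B3LYP-D3(BJ)/def2-SVP in the gas phase, in free energy (low modes after Grimme, 1 M), above the complex of the two partners.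

Repeat two of those stops on the level that built the geometries. At B3LYP-D3(BJ)/def2-SVP in the gas phase, electronic energy with zero-point energy in place of electronic energy moves the barrier, counted from the complex of the two partners, by 0.5 kcal/mol: the two values count as about the same. At B3LYP-D3(BJ)/def2-SVP in the gas phase, enthalpy in place of electronic energy lowers the barrier, counted from the complex of the two partners, by 1.4 kcal/mol.

Next, keep the geometries and change only the level. On the geometries optimised at B3LYP-D3(BJ)/def2-SVP, the saddle point's and those of the minima on both sides, the barrier in electronic energy above the complex of the two partners in the gas phase comes to 27.2 kcal/mol at B3LYP-D3(BJ)/def2-SVP, 26.9 kcal/mol at B3LYP-D3(BJ)/6-31G(d), 17.0 kcal/mol at PBE0-D3(BJ)/def2-TZVP and 23.0 kcal/mol at ωB97M-V/def2-TZVP. What does each shift look like against the level of the geometry? Going from B3LYP-D3(BJ)/def2-SVP to B3LYP-D3(BJ)/6-31G(d)//B3LYP-D3(BJ)/def2-SVP, in electronic energy in the gas phase, moves the barrier, counted from the complex of the two partners, by 0.3 kcal/mol: the two values count as about the same. Going from B3LYP-D3(BJ)/def2-SVP to PBE0-D3(BJ)/def2-TZVP//B3LYP-D3(BJ)/def2-SVP, in electronic energy in the gas phase, lowers the barrier, counted from the complex of the two partners, by 10.2 kcal/mol.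

Where does the step lead? The step ends with a -23.3 kcal/mol reaction energy at B3LYP-D3(BJ)/def2-SVP in the gas phase, in electronic energy, between the minima at the two ends of the path. The calculation also has a -25.7 kcal/mol reaction energy at ωB97M-V/def2-TZVP//B3LYP-D3(BJ)/def2-SVP in the gas phase, in electronic energy, between the minima at the two ends of the path.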